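The drawing of the step places the groups at the reacting atoms: `[CH:9]#[N+:3][O-:1].COC(=O)[C:4]#[C:6]C(C)(C)C>>COC(=O)[c:4]1[cH:9][n:3][o:1][c:6]1C(C)(C)C`.

As drawn, from left to right, this step is a 1,3-dipolar cycloaddition of a nitrile oxide to an alkyne.

On the left stands the nitrile oxide, a chain of three heavy atoms: C9 bears one hydrogen and is triple-bonded to N3, which carries a formal positive charge, and N3 is bonded to O1, which carries a formal negative charge. Beside it stands the alkyne, whose triple bond joins C4 and C6. C4 bears a methyl ester group through the carbonyl carbon of the ester, and C6 bears a tert-butyl group. On the right stands one neutral molecule, an isoxazole, with a ring of five atoms running O1, N3, C9, C4, C6 and back to O1. Two bonds form: C9-C4 joins the hydrogen-bearing carbon of the nitrile oxide to the ester-bearing alkyne carbon, and O1-C6 joins the oxygen to the carbon with the tert-butyl group. No bond breaks as drawn. The triple bond C4-C6 is drawn as a ring bond of the product, and so is the triple bond C9-N3. The formal charges on N3 and O1 are absent from the product.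

A reaction energy is the difference between the separate, relaxed molecules of the two sides; all energies are electronic energies in the gas phase; both levels are run on one set of geometries, from B3LYP-D3(BJ)/def2-SVP.

The reaction energy of this step is -86.0 kcal/mol at M06-2X/def2-TZVP, -90.1 kcal/mol at ωB97M-V/def2-TZVP; that is a shift of -4.1 kcal/mol.

In this class, with 231 steps counted, the median shift is -4.8 kcal/mol, with eight of ten between -5.4 kcal/mol and -3.9 kcal/mol; among those counted, this step lies inside that span.

With a further step of this class in hand, its reaction energy at M06-2X/def2-TZVP less 4.8 kcal/mol stands for the one at ωB97M-V/def2-TZVP; 0.9 kcal/mol is the margin, as far as that span reaches from the median; what the margin covers is the shift's spread among the counted steps, not the error of either level.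

Applied to this step, the rule turns -86.0 kcal/mol into -90.8 kcal/mol (less 4.8 kcal/mol); at ωB97M-V/def2-TZVP the calculation gives -90.1 kcal/mol; the difference, 0.7 kcal/mol, is inside the margin.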